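The step joins two molecules, and the groups around their reacting atoms can be read off the drawing: `[CH2:9]=[N+:8]=[N-:2].COC(OC)[CH:1]=[C:7](C)C>>COC(OC)[C@H:1]1[N:2]=[N:8][CH2:9][C:7]1(C)C`. In the first partner, C9 is a methylene end bonded to N8, and N8 is bonded in turn to the terminal nitrogen N2. In the second partner, C1 and C7 are joined by a double bond. C7 carries two methyl groups, while C1 carries one hydrogen and a dimethoxymethyl group.

As drawn, from left to right, this step is a 1,3-dipolar cycloaddition of a diazo compound to an alkene.

Two bonds form, C9-C7 and N2-C1. C7-C1 drops to a single bond, and C9-N8 drops to a single bond. The product holds a ring of five atoms, C1, N2, N8, C9 and C7, with a double bond between N2 and N8.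

From the structures alone, the height of the barrier is open to estimate. The forecaster assumed that neither substituent would strongly activate the alkene. The forecaster argued that the two methyl groups on C7 would make that carbon a poor target for C9. It expected both effects to push the barrier above that of a simple electron-poor alkene. For the overall energy, the forecaster reasoned that exchanging one carbon-carbon pi bond and part of the dipole's bonding for two new sigma bonds should release energy. It expected the nitrogen-nitrogen double bond of the ring and the carbon with its two methyl groups to hand some of that back.

The setting, unless another is named: electronic energy, ωB97M-V/def2-TZVP//B3LYP-D3(BJ)/def2-SVP, the gas phase, with a barrier measured from the separated molecules. The calculation finds a saddle point at which the reacting atoms form a ring of five atoms. The climb to this saddle point comes out as a 16.9 kcal/mol barrier above the separated molecules, in electronic energy at ωB97M-V/def2-TZVP//B3LYP-D3(BJ)/def2-SVP in the gas phase. The blind forecast of 19.0 kcal/mol for the barrier in electronic energy above the separated molecules at ωB97M-V/def2-TZVP//B3LYP-D3(BJ)/def2-SVP in the gas phase proved 2.1 kcal/mol too high.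

The two partners also form a complex, which offers a second starting point. The same saddle point carries a 22.9 kcal/mol barrier above the complex of the two partners, in electronic energy at ωB97M-V/def2-TZVP//B3LYP-D3(BJ)/def2-SVP in the gas phase. The distance between the two zeros can also be stated for the level that produced the structures. Counted from the complex of the two partners the barrier in electronic energy at B3LYP-D3(BJ)/def2-SVP in the gas phase is 8.3 kcal/mol higher than counted from the separated molecules. Keep basis-set superposition in mind: with a double-zeta basis, partners that sit close use each other's basis functions, so the complex and the saddle point both come out a few kcal/mol too low relative to the separated molecules. The next question concerns the level of theory, with every structure held fixed.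

Keeping the structures of the saddle point and of the minima on both sides as B3LYP-D3(BJ)/def2-SVP gave them, the barrier in electronic energy above the separated molecules in the gas phase is 13.6 kcal/mol at B3LYP-D3(BJ)/def2-SVP, 17.9 kcal/mol at M06-2X/def2-TZVP, 16.7 kcal/mol at ωB97X-D/def2-SVP, 19.5 kcal/mol at ωB97X-D/def2-TZVP and 16.9 kcal/mol at ωB97M-V/def2-TZVP. Taken against the level of the geometries, from B3LYP-D3(BJ)/def2-SVP to M06-2X/def2-TZVP//B3LYP-D3(BJ)/def2-SVP the barrier, counted from the separated molecules, rises by 4.3 kcal/mol; both barriers are in electronic energy in the gas phase. Next, from B3LYP-D3(BJ)/def2-SVP to ωB97X-D/def2-SVP//B3LYP-D3(BJ)/def2-SVP the barrier, counted from the separated molecules, rises by 3.1 kcal/mol; both barriers are in electronic energy in the gas phase. Finally, from B3LYP-D3(BJ)/def2-SVP to ωB97X-D/def2-TZVP//B3LYP-D3(BJ)/def2-SVP the barrier, counted from the separated molecules, rises by 5.9 kcal/mol; both barriers are in electronic energy in the gas phase.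

The path ends at `COC(OC)[C@H]1N=NCC1(C)C`. The step has a reaction energy of -33.5 kcal/mol between the minima at the two ends of the path, in electronic energy at ωB97M-V/def2-TZVP//B3LYP-D3(BJ)/def2-SVP in the gas phase. The same path has a reaction energy of -25.6 kcal/mol between the minima at the two ends of the path, in electronic energy at B3LYP-D3(BJ)/def2-SVP in the gas phase. The step also has a reaction energy of -40.0 kcal/mol between the separate, relaxed molecules of the two sides, in electronic energy at ωB97M-V/def2-TZVP//B3LYP-D3(BJ)/def2-SVP in the gas phase. The blind forecast of -31.0 kcal/mol for the reaction energy in electronic energy between the separate, relaxed molecules of the two sides at ωB97M-V/def2-TZVP//B3LYP-D3(BJ)/def2-SVP in the gas phase proved 9.0 kcal/mol too high.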